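In `C[B:8]([CH2:5][C:7]#[N:9])c1ccc([N+](=O)[O-])cc1` the boron atom B8 carries three groups: a methyl group, a cyanomethyl group bound through its methylene carbon C5, and a 4-nitrophenyl ring. Its partner `C[B:8]([CH2:5][C:7]#[N:9])c1cccc(Cl)c1` has a 3-chlorophenyl ring in that place and is drawn alike everywhere else. C5 is joined to the nitrile carbon C7, and C7 carries the terminal nitrogen N9 through a triple bond. The step, drawn here for the first member, is `C[B:8](c1ccc([N+](=O)[O-])cc1)[CH2:5][C:7]#[N:9]>>C[B:8](c1ccc([N+](=O)[O-])cc1)[N:9]=[C:7]=[CH2:5]`. The B8-N9 bond forms and the B8-C5 bond breaks, so boron moves from one end of the chain to the other. C5-C7 rises to a double bond, and C7-N9 drops to a double bond. The varied group thus stands directly on an atom that changes its bonds, while the nitro group and the chlorine stand on the ring, away from the reacting atoms.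

From the structures, the forecaster reasoned that a ring poor in electrons would make boron more acidic. Such a boron should take up the lone pair of N9 more strongly in the transition state. A strongly withdrawing ring should also polarise the B8-C5 bond and ease the departure of C5. The forecaster argued that a para nitro group would act through both induction and conjugation. A meta chlorine was expected to act by induction alone and from a less effective position. The forecaster concluded that the 4-nitrophenyl member should have the lower barrier. The forecaster reasoned that the substituent stood one ring removed from boron, so that the gap should be a narrow one.

Unless something else is named, an energy here is an electronic energy at ωB97M-V/def2-TZVP on geometries from B3LYP-D3(BJ)/def2-SVP in the gas phase and a barrier is counted from the reactant at its lowest located minimum. On the order of the two barriers, the blind forecast that the 4-nitrophenyl member would have the lower barrier holds: the barrier in electronic energy above the reactant at its lowest located minimum at ωB97M-V/def2-TZVP//B3LYP-D3(BJ)/def2-SVP in the gas phase for the 3-chlorophenyl member, 26.4 kcal/mol, is higher than that for the 4-nitrophenyl member, 25.0 kcal/mol. The blind forecast of 1.5 kcal/mol for the gap by which the 4-nitrophenyl member would lie below the other, both barriers taken in electronic energy above the reactant at its lowest located minimum at ωB97M-V/def2-TZVP//B3LYP-D3(BJ)/def2-SVP in the gas phase, came out 0.1 kcal/mol too large, which counts as a hit. In the calculation, the barrier in electronic energy above the reactant at its lowest located minimum at ωB97M-V/def2-TZVP//B3LYP-D3(BJ)/def2-SVP in the gas phase of the 3-chlorophenyl member lies 1.4 kcal/mol above that of the 4-nitrophenyl member.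

The two transition states come next. The questions there concern B8-N9 and B8-C5, the bonds at the atom that bears the varied ring, and the charges on the reacting atoms. The charges are IAO charges and the bond orders are of Wiberg's kind, in the IAO basis, at B3LYP-D3(BJ)/def2-SVP. The two members are about the same in the mean share of their change in bond order that the two forming and breaking bonds have made, the charge on B8, the charge on C5, the charge on N9 and the synchronicity, all at the transition state. On the position along the path, the transition state is central in both members.

The step ends at the product in each member, and the reaction energy in electronic energy between the reactant and the product, each at its lowest located minimum at ωB97M-V/def2-TZVP//B3LYP-D3(BJ)/def2-SVP in the gas phase for the 4-nitrophenyl member, -1.8 kcal/mol, and that for the 3-chlorophenyl member, -0.8 kcal/mol, are about the same. The level of the geometries has its own pair of barriers, and the barrier in electronic energy above the reactant at its lowest located minimum at B3LYP-D3(BJ)/def2-SVP in the gas phase for the 4-nitrophenyl member, 25.4 kcal/mol, is lower than that for the 3-chlorophenyl member, 27.0 kcal/mol.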